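Read this reaction with me: `[CH:7]#[N+:8][NH-:6].COC[C:4](C(=O)OC)=[O:5]>>COC[C@:4]1(C(=O)OC)[NH:6][N:8]=[CH:7][O:5]1`. As drawn, from left to right, this step is a 1,3-dipolar cycloaddition of a nitrile imine to a carbonyl group. What sits on the reacting atoms? On the left, C7 carries one hydrogen and is triple-bonded to N8. N8 bears a formal plus charge and is joined to N6, which bears a formal minus charge and one hydrogen. In the partner, C4 is the carbonyl carbon, double-bonded to O5, and two groups flank it: a methoxymethyl group, attached through its methylene end, and a methyl ester group, attached through its own carbonyl carbon. Which bonds must change? You can count two that form: C7-O5 and N6-C4. O5-C4 drops to a single bond, and C7-N8 drops to a double bond. What does the product look like? It carries no formal charge, and C4, N6, N8, C7 and O5 make up a ring of five atoms. C4 holds four different groups and is drawn as a stereocentre. No structure was relaxed in a solvent model: each such model acts on the gas-phase geometries as they are; each barrier stands above the separated molecules; barriers are told in electronic energy, at B3LYP-D3(BJ)/def2-SVP. This step's barrier is 2.1 kcal/mol in the gas phase and 5.3 kcal/mol in a conductor-like polarizable continuum model of acetonitrile, a shift of +3.2 kcal/mol with the change of medium. Across the 54 steps counted in this class, a median shift of +2.9 kcal/mol is found, and a span of +1.8 kcal/mol to +4.0 kcal/mol for eight of ten; this step, itself counted, lies within that span. As for a further step of this class, the barrier in the gas phase plus 2.9 kcal/mol serves as the estimate of the one in the conductor-like model of acetonitrile, plus or minus 1.1 kcal/mol, the span's greatest distance from the median; the margin takes up the spread of the shift: how near a continuum model comes to a real solvent is another matter. For the step at hand, 2.1 kcal/mol plus 2.9 kcal/mol gives 5.0 kcal/mol; the barrier computed in the conductor-like model of acetonitrile is 5.3 kcal/mol, a distance of 0.3 kcal/mol, inside the margin; without the 2.9 kcal/mol of the rule the gap is 3.2 kcal/mol.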